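`CO[C:6]1=[N:9][CH2:8][CH2:7]1`

A methoxy group sits on C6, the carbon of the ring's carbon-nitrogen double bond, and the two remaining ring atoms are methylene carbons: `CO[C:6]1=[N:9][CH2:8][CH2:7]1>>CO[C:6]([N:9]=[CH2:8])=[CH2:7]`. As drawn, from left to right, this step is a four-electron ring opening of a 1-azetine.

What does each ring atom carry in `CO[C:6]1=[N:9][CH2:8][CH2:7]1`? C6 carries the methoxy group through its oxygen and bears no hydrogen. N9 is doubly bonded to C6, singly bonded to C8, and bears no hydrogen either. C8 and C7 each carry two hydrogens, and C7 is joined by a single bond to C6. The ring has four atoms, and the methoxy group is its one substituent.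

Which bond is lost? C7-C8 breaks. It is the one ring bond with neither C6 nor N9 at either end, and it joins the two methylene carbons.

What becomes of the other three ring bonds? C7-C6 rises to a double bond. N9-C8 rises to a double bond. C6-N9 drops to a single bond.

Does any atom or hydrogen change its place? Reactant and product are isomers. Each methylene carbon keeps its two hydrogens, and the bond from C6 to the methoxy oxygen stays as drawn.

What is new in `[CH2:8]=[N:9][C:6](=[CH2:7])OC`? The ring is gone, and an open chain stands in its place. C7 is now a terminal methylene carbon doubly bonded to C6, and C8 is a terminal methylene carbon doubly bonded to N9. The chain runs from C7 through C6 and N9 to C8, with the methoxy group on C6.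

On geometries from B3LYP-D3(BJ)/def2-SVP throughout: electronic energies in the gas phase, with barriers from the reactant at its lowest located minimum. From B3LYP/def2-SVP to B3LYP-D3(BJ)/def2-SVP this step's barrier goes from 37.7 kcal/mol to 37.2 kcal/mol: by -0.5 kcal/mol. Eight of ten of the 328 steps of its class computed alike show a move between -1.3 kcal/mol and +0.3 kcal/mol, with a median of -0.3 kcal/mol: this step lies inside that span. The class's median move, -0.3 kcal/mol, is small: what counts on a next step of this class computed alike is the allowance: the barrier at B3LYP/def2-SVP with the median added came within 1.0 kcal/mol of the barrier at B3LYP-D3(BJ)/def2-SVP in eight of ten or more of these steps. This step's own sum, 37.4 kcal/mol, misses its barrier at B3LYP-D3(BJ)/def2-SVP by 0.2 kcal/mol: within the allowance.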